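Groups at the reacting atoms, as drawn: `C[B:2](C)[CH2:8][C:1](c1cc(F)cc(F)c1)=[O:9]>>C[B:2](C)[O:9][C:1](c1cc(F)cc(F)c1)=[CH2:8]`. The step drawn here, read from left to right, is a 1,3-shift of boron from carbon to oxygen in an alpha-boryl ketone. On the left, B2 carries two methyl groups and is bonded to C8, a methylene carbon, so all three partners of boron are carbons. C8 is bonded to C1, the ketone carbon. The other partners of C1 are O9, by a double bond, and a phenyl ring with two fluorine atoms, both meta to C1. O9 has C1 as its one partner on this side. The molecule on the right is a boron enolate, in which O9 links B2 to C1 and C8 is a terminal methylene end. Boron's partners on that side are two carbons and one oxygen. B2-O9 is the new bond, and B2-C8 is lost: B2 passes from C8 to O9. C8-C1 rises to a double bond, and C1-O9 drops to a single bond. Counting partners at the two ends of the moving boron, C8 has four on the left, namely B2, C1 and two hydrogens, and three on the right. O9 has one on the left and two on the right.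

One set of geometries, optimised at B3LYP-D3(BJ)/def2-SVP, serves both levels; a reaction energy is the difference between the reactant and the product, each at its lowest located minimum; the energies are electronic, in the gas phase. For this step the calculation gives a reaction energy of -18.9 kcal/mol at M06-2X/def2-TZVP and of -16.2 kcal/mol at ωB97M-V/def2-TZVP: the reaction energy shifts by +2.7 kcal/mol. Within the class, over 68 counted steps, the shift has its median at +2.8 kcal/mol; +2.5 kcal/mol to +3.6 kcal/mol holds eight of ten; among those counted, this step lies inside that span. With a further step of this class in hand, the class's rule gives its reaction energy at ωB97M-V/def2-TZVP as the one at M06-2X/def2-TZVP plus 2.8 kcal/mol, usually to within 0.8 kcal/mol (how far the span above reaches from its median); the margin tells how well the one level can stand in for the other in this class, not how accurate either is. For this step the rule yields -18.9 kcal/mol plus 2.8 kcal/mol, that is -16.1 kcal/mol; at ωB97M-V/def2-TZVP the calculation gives -16.2 kcal/mol, 0.1 kcal/mol away, inside the margin.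

How often such an estimate holds was counted on some computed cases of the class; for further cases it may hold less often.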